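In `CCC[C:4]1=[C:1](Cl)[CH2:8][O:2][C:3](=O)[CH2:7]1>>CCC[C:4]([C:1](Cl)=[CH2:8])=[CH2:7].O=[C:3]=[O:2]`, two bonds have to break: C7-C3 and C8-O2. The remaining changes run around the ring. C7-C4 rises to a double bond, C1-C8 rises to a double bond, and O2-C3 gains double-bond character, while C4-C1 drops to a single bond. The chlorine stays on C1 and the propyl chain stays on C4.

The step drawn here, read from left to right, is a retro-hetero-Diels-Alder loss of carbon dioxide from a 3,6-dihydro-2-pyranone to a diene.

The drawn structures leave open how high the saddle point between them stands. They also leave open whether that height is one number or several, and what changes with the kind of energy and with the place from which the count starts. How high is it, and how far apart do the quoted values lie?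

Unless something else is named, an energy here is an electronic energy at ωB97M-V/def2-TZVP on geometries from B3LYP-D3(BJ)/def2-SVP in the gas phase, and a barrier is counted from the reactant at its lowest located minimum. On that convention the step has a barrier in electronic energy above the reactant at its lowest located minimum at ωB97M-V/def2-TZVP//B3LYP-D3(BJ)/def2-SVP in the gas phase that comes to 45.5 kcal/mol. This bare figure is where the series of energies starts.

What does the step look like once zero-point energy enters? The calculation places it at a barrier in electronic energy with zero-point energy above the reactant at its lowest located minimum at ωB97M-V/def2-TZVP//B3LYP-D3(BJ)/def2-SVP in the gas phase that comes to 43.0 kcal/mol. And enthalpy? Here the step carries a barrier in enthalpy above the reactant at its lowest located minimum at ωB97M-V/def2-TZVP//B3LYP-D3(BJ)/def2-SVP in the gas phase that comes to 43.0 kcal/mol. What of free energy, with every vibration treated as harmonic? The calculation arrives at a barrier in free energy (harmonic, 1 atm) above the reactant at its lowest located minimum at ωB97M-V/def2-TZVP//B3LYP-D3(BJ)/def2-SVP in the gas phase that comes to 43.6 kcal/mol.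

The treatment of low modes after Grimme gives each vibration an entropy between that of a harmonic oscillator and that of a free rotor, closer to the rotor the softer the vibration, while zero-point energy and enthalpy stay harmonic. With that treatment the step has a barrier in free energy (low modes after Grimme, 1 atm) above the reactant at its lowest located minimum at ωB97M-V/def2-TZVP//B3LYP-D3(BJ)/def2-SVP in the gas phase that comes to 43.3 kcal/mol. Seen as a shift, going from electronic energy to free energy (low modes after Grimme, 1 atm) at B3LYP-D3(BJ)/def2-SVP in the gas phase lowers the barrier, counted from the reactant at its lowest located minimum, by 2.2 kcal/mol.

The last choice in this series is the standard state. For this choice the step has a barrier in free energy (harmonic, 1 M) above the reactant at its lowest located minimum at ωB97M-V/def2-TZVP//B3LYP-D3(BJ)/def2-SVP in the gas phase that comes to 43.6 kcal/mol. Beside it stands a barrier in free energy (low modes after Grimme, 1 M) above the reactant at its lowest located minimum at ωB97M-V/def2-TZVP//B3LYP-D3(BJ)/def2-SVP in the gas phase that comes to 43.3 kcal/mol.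

From where, then, is the barrier counted? All the values so far start from the reactant at its lowest located minimum. The minimum at the reactant end of the path is a starting point of its own. The step there has a barrier in electronic energy above the minimum at the reactant end of the path at ωB97M-V/def2-TZVP//B3LYP-D3(BJ)/def2-SVP in the gas phase that comes to 45.2 kcal/mol.

There remains where the step leads: to the diene `C=C(Cl)C(=C)CCC` and to `O=C=O`. The step comes with a reaction energy in electronic energy between the minima at the two ends of the path at ωB97M-V/def2-TZVP//B3LYP-D3(BJ)/def2-SVP in the gas phase that comes to 0.4 kcal/mol. Next to it comes a reaction energy in electronic energy between the minima at the two ends of the path at B3LYP-D3(BJ)/def2-SVP in the gas phase that comes to 0.2 kcal/mol.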